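How high is the barrier of this step, and what does its transition state look like?

Let us begin with the drawn structures: `C[C@@H]1S[C@@H](Sc2ccc([N+](=O)[O-])cc2)[C@H]([OH:7])[C@H](O)[C@H]1O.CC(C)[C:1](=O)[n+:4]1ccc(N2CCCC2)cc1.CC(C)[C:2](=O)[O-:5]>>CC(C)[C:1](=O)[O:7][C@H]1[C@H](Sc2ccc([N+](=O)[O-])cc2)S[C@@H](C)[C@H](O)[C@H]1O.CC(C)[C:2](=O)[OH:5].c1c[n:4]ccc1N1CCCC1`. In kind, the step is an acyl transfer from an acyl pyridinium ion to an alcohol, with a carboxylate taking the proton.

On the left, the substrate carries H7 on the hydroxyl oxygen O7. The isobutyryl pyrrolidinopyridinium has its carbonyl carbon C1 bonded to the positively charged ring nitrogen N4, and the isobutyrate bears its negative charge on O5, bonded to C2. On the right, O7-C1 forms the new ester bond and H7-O5 forms in the acid. C1-N4 breaks to release the pyridine ring, and O7-H7 breaks.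

The forecaster was shown the drawings, the bonds that change, the method and the questions, and no number. It reasoned that the isobutyrate would make O7 strongly alkoxide-like. It thought the pyridinium would be an excellent electrophile and leaving group. It assumed the pyrrolidino group would stabilise the cation and slow the attack somewhat. It argued that the tight ion pair would be strongly stabilised. The forecaster inferred a figure for the barrier from these points.

The forecaster pictured the transition state as a collapsing tetrahedral adduct. It expected O7 to have largely bonded to C1, with help from the proton's transfer to the isobutyrate. It reasoned that expelling the neutral pyridine should accompany charge neutralisation, and it expected C1-N4 to be substantially stretched.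

Both geometries and energies rest on OrbMol v2, a neural network potential. The potential imitates ωB97M-V with def2-TZVPD. A small network taught on like steps at the potential's target DFT level adjusted the electronic energies and left the geometries unchanged. Numbers mean gas-phase electronic energy, counted from the minimum on the reactant side; at the reactant end the molecules lie together as one complex.

How high, then, is the climb? The computation finds a barrier of 8.8 kcal/mol. The blind forecast of 11.0 kcal/mol for the barrier turned out 2.2 kcal/mol too high. The step as a whole has a reaction energy of -11.7 kcal/mol from one end of the path to the other, where the products lie together as one complex. Just one starting conformer and arrangement of the partners was followed.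

Now turn to the proton. On the substrate side, the optimised structures have O7-H7 measuring 0.99 Å at the reactant end of the path, then O7-H7 measuring 1.22 Å at the saddle point. On the isobutyrate side stand H7-O5 measuring 1.19 Å at the transition state, then H7-O5 measuring 0.98 Å at the end of the path.

The bond orders are Wiberg values, by GFN2-xTB. The proton's bonds carry an O7-H7 bond order of 0.36 in the transition structure and an H7-O5 bond order of 0.45. At O5 the isobutyrate shows a C2-O5 bond order of 1.33. Around C1 the calculation reports an O7-C1 bond order of 0.29 and a C1-N4 bond order of 0.83.

For the new ester bond, the structures show an O7-C1 distance of 1.36 Å at the product end of the path and O7-C1 measuring 1.98 Å in the transition state. The forecast of 1.70 Å for O7-C1 turned out 0.28 Å too short. For the bond to the ring nitrogen, the computation gives a C1-N4 distance of 1.46 Å at the path's start and C1-N4 measuring 1.53 Å at the saddle point. The forecast of 1.95 Å for C1-N4 turned out 0.42 Å too long. Electronic energies include no zero-point energy, and a hydrogen moves in this step. Not drawn is a hydrogen bond at all three points, from a hydroxyl hydrogen that stays on its atom to an oxygen (one bond from C2). The path ends with the pyridine off the carbon, and a shallow adduct in between cannot be ruled out at the reference level.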